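In `CC(C)/[CH:7]=[S+:9]/[O-:3].C/[CH:2]=[CH:1]/C=O>>CC(C)[C@@H:7]1[S:9][O:3][C@@H:1](C=O)[C@@H:2]1C`, two bonds have to be made: C7-C2 forms and O3-C1 forms. The step drawn here, read from left to right, is a 1,3-dipolar cycloaddition of a sulfine (a thiocarbonyl oxide) to an alkene. The sulfine is `CC(C)/[CH:7]=[S+:9]/[O-:3]`: C7 carries one hydrogen and an isopropyl group and is double-bonded to S9, while S9 bears a formal positive charge and a single bond to O3, which bears a formal negative charge. As drawn, the isopropyl group and O3 stand trans across the carbon-sulfur double bond. The alkene is `C/[CH:2]=[CH:1]/C=O`, an unsaturated aldehyde whose double bond joins C2 and C1. C2 carries one hydrogen and a methyl group, and C1 carries one hydrogen and the formyl group; the methyl and formyl groups stand trans across that double bond as drawn. The carbon end of the sulfine, C7, pairs with the methyl-bearing C2, and its oxygen end, O3, pairs with the formyl-bearing C1. C7-S9 drops to a single bond, and C2-C1 drops to a single bond. S9 and O3 are joined by a single bond as drawn on both sides of the arrow. At the transition state the reacting atoms form a ring of five atoms, and its shape is exo, with the formyl group's carbonyl s-cis to the reacting C2-C1 double bond. The product, `CC(C)[C@@H:7]1[S:9][O:3][C@@H:1](C=O)[C@@H:2]1C`, carries no formal charges as drawn. New in it is the ring that runs through C7, S9, O3, C1 and C2 and back to C7. In that ring C7 bears the isopropyl group, C2 the methyl group and C1 the formyl group, each beside one hydrogen, and all three carbons are drawn as stereocentres. Both barriers are electronic energies in the gas phase, counted from the separated molecules, on geometries from B3LYP-D3(BJ)/def2-SVP. This step's barrier is 7.0 kcal/mol at B3LYP-D3(BJ)/def2-SVP and 17.6 kcal/mol at B3LYP-D3(BJ)/def2-TZVP: it moves by +10.6 kcal/mol. Over 423 steps of the class, computed alike, that change has a median of +9.3 kcal/mol; its middle eight tenths run from +7.8 kcal/mol to +11.0 kcal/mol: this step lies inside that span. The barrier at B3LYP-D3(BJ)/def2-SVP with the class's median added came within 1.7 kcal/mol of the barrier at B3LYP-D3(BJ)/def2-TZVP in eight of ten or more of these steps: allow for as much on a next step of the class. Tried on this step: 16.3 kcal/mol expected, 17.6 kcal/mol found at B3LYP-D3(BJ)/def2-TZVP: off by 1.3 kcal/mol, inside the allowance.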